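`[O:1]=[CH2:8].NN(O)[NH:6][CH3:4]`

Start with six atoms: at the saddle point of this step C8, O1, H4, C4, N6 and H6 form a ring, and every bond that changes lies inside it. Where do those atoms come from? Here is the step as drawn: `[O:1]=[CH2:8].NN(O)[NH:6][CH3:4]>>[CH3:8][OH:1].NN(O)[N:6]=[CH2:4]`.

On one side you have `[CH2:8]=[O:1]`, with its double bond between C8 and O1. On the other you have `[CH3:4][NH:6]N(N)O`, in which N6 carries H6 and C4 carries H4. What has to happen? Each of the two hydrogens passes from one molecule to the other. C8-H6 forms and O1-H4 forms. H6-N6 breaks and H4-C4 breaks. C4-N6 rises to a double bond, and C8-O1 drops to a single bond.

The saddle point and the minima on both sides were optimised at B3LYP-D3(BJ)/def2-SVP. Every other level you meet here is a single point on those geometries. So three questions are open. How high is the barrier at each level? What reaction energy does each level give? And how far does each number stand from the one at the geometry's own level?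

Begin with the climb to the saddle point. Unless something else is named, an energy here is an electronic energy at B3LYP-D3(BJ)/def2-SVP in the gas phase, and a barrier is counted from the separated molecules. At the geometry's own level, the calculation finds a 40.9 kcal/mol barrier in electronic energy above the separated molecules at B3LYP-D3(BJ)/def2-SVP in the gas phase. Now take the dispersion term out of the name, and what do you have? That single point gives a 44.5 kcal/mol barrier in electronic energy above the separated molecules at B3LYP/def2-SVP//B3LYP-D3(BJ)/def2-SVP in the gas phase. Next, turn to another name altogether. Here you get a 49.1 kcal/mol barrier in electronic energy above the separated molecules at M06-2X/def2-TZVP//B3LYP-D3(BJ)/def2-SVP in the gas phase. And the remaining level? Its single point yields a 50.6 kcal/mol barrier in electronic energy above the separated molecules at ωB97M-V/def2-TZVP//B3LYP-D3(BJ)/def2-SVP in the gas phase.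

Now compare the two sides of the step, products against reactants. The geometry's own level brings a reaction energy in electronic energy between the separate, relaxed molecules of the two sides at B3LYP-D3(BJ)/def2-SVP in the gas phase that comes to 1.5 kcal/mol. The second level brings a reaction energy in electronic energy between the separate, relaxed molecules of the two sides at B3LYP/def2-SVP//B3LYP-D3(BJ)/def2-SVP in the gas phase that comes to 1.1 kcal/mol. The third level brings a reaction energy in electronic energy between the separate, relaxed molecules of the two sides at M06-2X/def2-TZVP//B3LYP-D3(BJ)/def2-SVP in the gas phase that comes to 0.5 kcal/mol. The fourth brings a reaction energy in electronic energy between the separate, relaxed molecules of the two sides at ωB97M-V/def2-TZVP//B3LYP-D3(BJ)/def2-SVP in the gas phase that comes to 1.9 kcal/mol.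

How far apart do the barriers stand, then? As for the dispersion term, at B3LYP-D3(BJ)/def2-SVP, in electronic energy, the D3(BJ) dispersion term lowers the barrier, counted from the separated molecules, by 3.5 kcal/mol. Now set each of the two remaining levels against the geometry's own, in the same order as before. For the third level, going from B3LYP-D3(BJ)/def2-SVP to M06-2X/def2-TZVP//B3LYP-D3(BJ)/def2-SVP, in electronic energy in the gas phase, raises the barrier, counted from the separated molecules, by 8.2 kcal/mol. And for the fourth, going from B3LYP-D3(BJ)/def2-SVP to ωB97M-V/def2-TZVP//B3LYP-D3(BJ)/def2-SVP, in electronic energy in the gas phase, raises the barrier, counted from the separated molecules, by 9.7 kcal/mol.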